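In `c1ccccc1[C@H]1O[CH:2]C[C@@]1(c1ccccc1)O.O(C([CH:4]=[CH2:6])=O)C>>COC([CH:4][CH2:6][C@H:2]1O[C@@H]([C@](O)(C1)c1ccccc1)c1ccccc1)=O`, C2 carries one hydrogen, the ring oxygen and a ring methylene group, and as drawn it has an unpaired electron. The ring of the substrate has five members, one of them oxygen. Its two remaining ring carbons bear a hydroxyl and a phenyl group on one and a phenyl group on the other. In the methyl acrylate, C4 bears the ester group and one hydrogen, and C6 is a methylene end. The change drawn is an attack of a carbon radical on an alkene bearing an acceptor group. One bond forms, C2-C6, and C6-C4 becomes single. In the product, C6 links the ring to C4, which keeps the ester group.

How far apart are C2 and C6 at the transition state, and how much has C6-C4 changed there from the drawn double bond? The optimised transition state has C2-C6 at 2.36 Å in the transition structure. The same pair of carbons shows C2-C6 at 1.54 Å at the end of the path. The alkene bond appears in three pictures: C6-C4 at 1.33 Å at the reactant end of the path, C6-C4 at 1.35 Å at the transition state and C6-C4 at 1.48 Å at the path's end.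

How high is the barrier that goes with this geometry? OrbMol v2 (a neural network potential) provided the geometries and energies. Here, gas-phase electronic energy is meant, counted from the two partners' complex. The computation shows a barrier of 1.8 kcal/mol. And what is the energy balance of the step? The product side comes out with a reaction energy that comes to -25.1 kcal/mol from the first minimum to the last. The barrier starts from one arrangement and conformer of the partners, and a lower one is not ruled out. The potential stands in for ωB97M-V in def2-TZVPD.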